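Groups at the reacting atoms, straight off the drawing: `C[C:6](=[CH2:9])[O:1][CH2:2]/[CH:4]=[CH:8]/C1CCC1>>C[C:6]([CH2:9][C@H:8](C1CCC1)[CH:4]=[CH2:2])=[O:1]`. C6 carries a methyl group and C8 carries a cyclobutyl group, and those are the two substituents on the reacting atoms apart from hydrogen. C9 is a bare methylene end. C2 is a methylene bonded to O1 and to C4, and C4 bears one hydrogen. The cyclobutyl group is a ring of four carbons, and that ring is drawn unchanged on both sides of the arrow.

Now the two molecules. The reactant is an ether: O1 sits between C6 and C2. On one side of the oxygen is the vinyl part, with C6 double-bonded to C9 and the methyl group on C6. On the other side is the allyl part, C2 joined to C4, with C4 double-bonded to C8; that double bond is drawn trans, with the cyclobutyl group at its far end. The product is a methyl ketone: O1 is double-bonded to C6, and C6 keeps its methyl group. C9 is now a methylene between the carbonyl carbon C6 and C8. C8 is a stereocentre, drawn with one configuration, and it bears the cyclobutyl group, C9, C4 and a hydrogen. C4 and C2 make up a terminal vinyl group on C8.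

The step drawn here, read from left to right, is a Claisen-type [3,3]-sigmatropic rearrangement of an allyl vinyl or allyl aryl ether, sulfide or amine.

Here is the account of the bonds. The reacting atoms make up a chain that runs C9, C6, O1, C2, C4, C8. One bond forms, C9-C8, joining the two ends of that chain. One bond breaks, O1-C2, in the middle of it. The other four bonds of the chain change order in the same step. C6-O1 rises to a double bond, and so does C2-C4. C9-C6 drops to a single bond, and so does C4-C8. Nothing enters and nothing leaves: one molecule goes in, and an isomer comes out. The allyl part starts out tied to oxygen through C2 and ends up tied to carbon through C8, the atom with the cyclobutyl group. At the saddle point the six reacting atoms form a ring, and its shape is a boat.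

How far a bond has come means the share that it has made of its change in Wiberg bond order between the path's two ends; energies are electronic, at B3LYP-D3(BJ)/def2-SVP, in the gas phase, counted from the minimum at the reactant end of the path. 28.5 kcal/mol up to the saddle point, -15.6 kcal/mol from end to end of the path. At the saddle point C9-C8 measures 2.42 Å (bond order 0.29) and O1-C2 measures 1.98 Å (bond order 0.39). 44%: so far, on the mean, the two forming and breaking bonds have come at the saddle point; over 2,117 steps of the class, computed alike, the median is 44%, and the middle eight tenths run from 37% to 54%: this step lies inside that span. Of these steps the half with a reaction energy of -16.3 kcal/mol or under has its saddle points at a median of 41%, the other half at 46%: in this class the bonds have come less far at the saddle points of the more downhill steps; this step is of the less downhill half. Three classes, computed alike and ordered by their median reaction energies, each with that median and, behind it, the median of how far the bonds have come at its saddle points: 233 steps of the kind a 1,3-dipolar cycloaddition of a diazo compound to an alkyne: -44.0 kcal/mol, 27%; this step's own class, 2,117 steps: -16.3 kcal/mol, 44%; 152 steps of the kind a [1,5]-sigmatropic shift of a silyl group around a cyclopentadiene ring: +1.4 kcal/mol, 51%. In this step's class the bonds have come within 10 points of the class's median in eight of ten or more of the steps: so much to allow for on a next step of the class; less far the more downhill that next step is.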